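`C/[CH:7]=[CH:1]/[CH2:6][B-:5](F)(F)[N+:3](CC#N)=[CH2:4]`

C7-C4 has to be made and C6-B5 has to be broken in `C/[CH:7]=[CH:1]/[CH2:6][B-:5](F)(F)[N+:3](CC#N)=[CH2:4]>>C[C@H:7]([CH2:4][N:3](CC#N)[B:5](F)F)[CH:1]=[CH2:6]`.

The step drawn here, read from left to right, is a transfer of the allyl group from boron to the imine carbon within the adduct of an allylborane with an imine, over a ring of six, giving an aminoborane.

What stands on the left? The reactant `[CH2:4]=[N+:3](CC#N)[B-:5](F)(F)[CH2:6]/[CH:1]=[CH:7]/C` is a single molecule, in which a bond between B5 and N3 links the allyl part to the imine part. N3 carries the formal positive charge and B5 the formal negative charge.

What sits at the reacting atoms there? N3 is double-bonded to C4, a methylene end, and bears a cyanomethyl group. B5 bears two fluorines beside its bond to C6. The allyl chain runs from C6 through C1 to C7, with C7-C1 drawn as a trans double bond and a methyl group on C7.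

What stands on the right? The product `[CH2:6]=[CH:1][C@H:7](C)[CH2:4][N:3](CC#N)[B:5](F)F` is a single open-chain molecule with no formal charges, and B5 is three-coordinate.

Which bonds are new and which are gone? C7-C4 is the new bond, joining the methyl-bearing end of the allyl chain to the methylene end of the imine. C6-B5 is lost, which leaves C6 as a terminal methylene. C7-C1 drops to a single bond, C1-C6 rises to a double bond, and N3-C4 drops to a single bond.

What has C7 become? It is a stereocentre, as drawn.

Geometries, harmonic frequencies and energies are all computed at B3LYP-D3(BJ)/def2-SVP in the gas phase; throughout this class one molecule becomes another; each reaction energy is the difference between the reactant and the product, each at its lowest located minimum: what the product side has, less what the reactant side has.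

This step has an electronic reaction energy of -25.6 kcal/mol; with zero-point energy it stands at -23.5 kcal/mol: a correction of +2.1 kcal/mol.

Every vibration keeps some energy even at absolute zero, its zero-point energy, and the correction is the change of that energy; the number of molecules stays the same, so no free motion is traded for vibration: the correction comes from vibrations that have grown stiffer or softer.

Over 17,607 computed steps of every class in which one molecule becomes another (up to 26 non-hydrogen atoms), the median of the corrections is 0.0 kcal/mol and four in five fall between -0.9 kcal/mol and +1.9 kcal/mol; a step of an unknown class can go by the rule by the count of molecules: its electronic reaction energy alone, with a margin of 1.9 kcal/mol.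

For the 192 steps counted in this class alone the correction has a median of +1.8 kcal/mol and spans +1.5 kcal/mol to +2.1 kcal/mol in four cases of five; the step told here stands at the upper end of that range.

On a further step of the class the estimate of the reaction energy with zero-point energy is its electronic reaction energy plus 1.8 kcal/mol, with a margin of 0.3 kcal/mol, and at least four in five of the counted corrections lie that near the median; it is the correction's spread that the margin measures: how accurate the reaction energy is at this level is another matter.

This step by the count of molecules: -25.6 kcal/mol unchanged, against -23.5 kcal/mol from the calculation, a gap of 2.1 kcal/mol, outside the count's margin of 1.9 kcal/mol.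

By the class's median, -25.6 kcal/mol plus 1.8 kcal/mol, the estimate for this step is -23.8 kcal/mol: a gap of 0.3 kcal/mol to the computed -23.5 kcal/mol, inside the class's margin of 0.3 kcal/mol; on this step the class's rule is the closer of the two.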